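At the reactant end of the path, before any bond has started to change, the step stands drawn as `N#CC[C:3]1=[C:7](C(F)(F)F)[CH2:8][S:1](=O)(=O)[CH2:5]1>>N#CC[C:3]([C:7](C(F)(F)F)=[CH2:8])=[CH2:5].O=[S:1]=O`.

As drawn, from left to right, this step is a cheletropic loss of sulfur dioxide from a 3-sulfolene to a diene.

What is the starting molecule? It is `N#CC[C:3]1=[C:7](C(F)(F)F)[CH2:8][S:1](=O)(=O)[CH2:5]1`, a ring of five atoms: S1, C5, C3, C7 and C8, in that order and back to S1. C3 and C7 carry the one carbon-carbon double bond of the ring. C5 and C8 are methylene carbons, and each is bonded to S1. S1 also carries two oxygens, each joined to it by a double bond.

Which groups sit on the ring carbons? C3 bears a cyanomethyl group: a methylene carbon joined to C3, with the cyano group at its other end. C7 bears a trifluoromethyl group, attached directly. C5 and C8 bear hydrogens and nothing else. C5 therefore lies next to the carbon with the cyanomethyl group, and C8 next to the carbon with the trifluoromethyl group, so the two carbon-sulfur bonds of the ring have different neighbours.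

Which bonds break? C8-S1 and C5-S1 both break in this step. S1 leaves with its two oxygens as `O=S=O`. The sulfur-oxygen connections stay in place, and no hydrogen moves from one atom to another.

What happens among the carbons? C8-C7 rises to a double bond. C3-C5 rises to a double bond. C7-C3 drops to a single bond. The double bond of the ring has thus given way to two double bonds, one on each side of C7-C3, and the ring is gone. The four carbons remain joined as an open chain, running C5, C3, C7, C8, and that chain is the diene `C=C(CC#N)C(=C)C(F)(F)F`.

Where do the groups end up? The cyanomethyl group stays on C3 and the trifluoromethyl group stays on C7, and these two carbons are the inner pair of the chain. C5 and C8, each still carrying its two hydrogens, are the two methylene ends of the diene.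

At B3LYP-D3(BJ)/def2-SVP in the gas phase: electronic energies, counted from the minimum at the reactant end of the path; a bond's progress is the share made of its change in Wiberg bond order between the path's two ends. This step's barrier is 19.7 kcal/mol and its reaction energy -1.0 kcal/mol. The saddle point has C8-S1 at 2.38 Å (bond order 0.31) and C5-S1 at 2.23 Å (bond order 0.38). The 408 steps of its class, computed alike, have a median of 54% for how far the two breaking bonds have come at the saddle point, and eight of ten lie between 50% and 58%; here it is 54% on the mean: this step lies inside that span. Cut in two at their median reaction energy, +1.1 kcal/mol, these steps stand so: the half with the lower reaction energies has its saddle points at a median of 54%, the other half at 55%: within a point of each other: in this class the two halves do not part; this step is of the half with the lower reaction energies. Three classes, computed alike and ordered by their median reaction energies, each with that median and, behind it, the median of how far the bonds have come at its saddle points: 45 steps of the kind an addition of a singlet carbene to an alkyne (a cyclopropene forms): -66.8 kcal/mol, 26%; 68 steps of the kind a [2+2] cycloaddition of two ketenes to a cyclobutane-1,3-dione: -27.8 kcal/mol, 39%; this step's own class, 408 steps: +1.1 kcal/mol, 54%. Eight of ten or more of the steps of this step's class keep within 4 points of its median; allow for as much on a next step of the class. The def2-SVP basis is too small for the bonds of oxidised sulfur. With the geometries unchanged, a better level, ωB97M-V/def2-TZVP, gives this step a barrier of 33.5 kcal/mol and a reaction energy of +11.5 kcal/mol. In electronic energy the step is therefore uphill, not downhill. At ωB97M-V/def2-TZVP the median reaction energy for this step's class would be about +14 kcal/mol in place of +1.1 kcal/mol.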